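Which groups sit on or next to the reacting atoms of `C[N+:3](=[CH2:1])[N-:7]C(=O)C(F)(F)F.CC(=O)[C:4](C)=[CH2:2]>>CC(=O)[C@@:4]1(C)[N:7](C(=O)C(F)(F)F)[N:3](C)[CH2:1][CH2:2]1`?

As drawn, from left to right, this step is a 1,3-dipolar cycloaddition of an azomethine imine to an alkene.

One molecule, `[CH2:1]=[N+:3](C)[N-:7]C(=O)C(F)(F)F`, has a methylene end, C1, joined by a double bond to N3. N3 bears a methyl group and a positive formal charge. Its neighbour N7 bears a negative formal charge and a trifluoroacetyl group, attached through the carbonyl carbon.

What does the partner bring? The partner, `[CH2:2]=[C:4](C)C(C)=O`, is a ketone with a carbon-carbon double bond between C2 and C4. C2 carries two hydrogens and no other group. C4 bears a methyl group and an acetyl group, and the carbonyl carbon of that acetyl group stands directly on C4.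

Which atoms become bonded? Two bonds form. The new bond C1-C2 joins the two methylene ends, and the new bond N7-C4 joins the negatively charged nitrogen to the carbon that bears the methyl and acetyl groups.

What becomes of the two double bonds? C1-N3 drops to a single bond, and C2-C4 drops to a single bond.

What is new in the product? The product `CC(=O)[C@:4]1(C)[CH2:2][CH2:1][N:3](C)[N:7]1C(=O)C(F)(F)F` contains a saturated five-membered ring made of C1, C2, C4, N7 and N3, and it has no formal charges. C4 is now a stereocentre, bonded to N7 and C2 in the ring.

Counted from the separated molecules: electronic energies, gas phase, geometries from B3LYP-D3(BJ)/def2-SVP throughout. The path computed for this step runs through the exo saddle point.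

This step's barrier is 5.2 kcal/mol at B3LYP-D3(BJ)/def2-SVP and 11.2 kcal/mol at B3LYP-D3(BJ)/def2-TZVP: it moves by +6.0 kcal/mol.

Among the 97 steps of its class computed alike the median move is +4.2 kcal/mol; between +3.5 kcal/mol and +5.0 kcal/mol lie eight of ten: this step lies over the upper end of that span.

The barrier at B3LYP-D3(BJ)/def2-SVP with the class's median added came within 0.8 kcal/mol of the barrier at B3LYP-D3(BJ)/def2-TZVP in eight of ten or more of these steps: allow for as much on a next step of the class.

If nothing is added, this step's barrier at B3LYP-D3(BJ)/def2-SVP is 6.0 kcal/mol off the one at B3LYP-D3(BJ)/def2-TZVP; with the median added the sum reads 9.4 kcal/mol and misses by 1.8 kcal/mol: outside the allowance.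

This step is not among the 97 steps counted.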